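`[Cu:3]<-1(<-[CH2:1]=[CH:2]1[C@]1(C)CC[C@@H](C(=C)C)C[C@H]1C(COC(c1cccnc1)=O)=C)([B:4]1OCCO1)<-[P:5](c1ccccc1)(c1ccccc1)c1ccccc1`

I start with what stays put. The cyclohexane ring keeps its isopropenyl group, its methyl group and its pyridine ester arm on both sides, and P5 stays on Cu3. Here is the step: `[Cu:3]<-1(<-[CH2:1]=[CH:2]1[C@]1(C)CC[C@@H](C(=C)C)C[C@H]1C(COC(c1cccnc1)=O)=C)([B:4]1OCCO1)<-[P:5](c1ccccc1)(c1ccccc1)c1ccccc1>>[Cu:3]([C@H:2]([CH2:1][B:4]1OCCO1)[C@]1([C@@H](C[C@@H](CC1)C(C)=C)C(COC(c1cccnc1)=O)=C)C)<-[P:5](c1ccccc1)(c1ccccc1)c1ccccc1`. The step is an insertion of an alkene into a copper-boron bond that leaves copper on the inner carbon. The ligands of Cu3 at the start include triphenylphosphine and a boryl group. B4 carries its oxygens in a ring built from ethylene glycol. The remaining hold on Cu3 is side-on, through C1 and C2 of the vinyl group. C1 is the terminal carbon, and C2 is attached to the ring carbon that bears the methyl group. By the drawing, C1-B4 forms, and Cu3-B4 and Cu3-C1 break. I see C2 keep Cu3 and become a carbon bearing a hydrogen, the ring and a boryl-methyl group. The direction of addition was set by the drawing and not found by the calculation, and the direction that puts Cu3 on C1 is not part of this account. No other reactive group of the molecule was tested. Both energies and geometries were obtained with a neural network potential, OrbMol v2; OrbMol v2 was fitted to ωB97M-V/def2-TZVPD, and a small network taught at that level on like steps corrected geometries and energies alike. All three points were treated with paired spins, as a singlet.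

The drawing leaves me some questions. Does Cu3-B4 give way before the top? Does C1 leave Cu3 before the top, or after it? How far does C2-C1 stretch? Does Cu3-P5 stay the same throughout? How tall is the climb, and does the step end downhill?

I follow the copper first. Cu3-B4 is 2.04 Å both at the outset and at the top. Cu3-C1 goes from 2.09 Å at the outset to 1.99 Å at the top and to 2.83 Å at the finish. Cu3-C2 goes from 2.17 Å at the outset to 1.99 Å at the top and to 1.97 Å at the finish. At the top Cu3-P5 measures 2.16 Å; it is 2.27 Å at the outset and 2.21 Å at the finish. Now I turn to the carbons. C2-C1 runs from 1.37 Å at the outset to 1.47 Å at the top and to 1.55 Å at the finish. No length is given for C1-B4 in the transition structure, where the method is less certain. At the finish C1-B4 reads 1.56 Å.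

I turn to the energies. Barriers are counted from the first minimum, in gas-phase electronic energy. The step has to cross a 16.3 kcal/mol barrier. The path started from one initial conformer. The end lies 15.8 kcal/mol below the start, and I note 32.1 kcal/mol for the reverse step. Just this one step of the cycle was calculated.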